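Let us put the step on the board: `c1(Cn2c(Nc3[c:7]([O-:5])c(cc(C)c3)CN(CC)CC)nc3ccccc32)ccc(cc1)F.c1cc(F)ccc1[CH2:2][Br:9]>>c1(Nc2[c:7](c(cc(C)c2)CN(CC)CC)[O:5][CH2:2]c2ccc(cc2)F)n(Cc2ccc(cc2)F)c2c(n1)cccc2.[Br-:9]`. What happens here is a displacement of halide from an alkyl halide by an aryloxide.

The forecaster reasoned straight away that O5 would attack C2 from the back and that Br9 would leave in one concerted step. Bromide should be a good leaving group, and the benzylic carbon should be open to attack. The ring on C2 should help through overlap with the breaking and forming bonds, and the para fluorine should matter little. A bare oxyanion would normally make such a step very easy. The forecaster argued that this aryloxide was tempered, because its charge was spread into the ring. The amine hydrogen next to O5 should also keep the charge in place, and that contact should be partly given up as the oxygen commits to carbon. The forecaster thought that the two groups flanking the oxygen would shield it somewhat. The forecaster concluded that the barrier would sit above that of a simple alkoxide. The forecaster reasoned that the step would be strongly downhill in bond terms, so the transition state should be fairly early to central. C2-Br9 should then be stretched past its normal length, and O5-C2 should remain long compared with its final length.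

Back on the board, the substrate carries O5 on C7, and the fluorobenzyl bromide carries Br9 on C2. As drawn, O5-C2 forms and C2-Br9 breaks. We have three things to check: one barrier and two lengths.

The neural network potential OrbMol v2 supplied both geometries and energies. Gas-phase electronic energy is meant, measured from the complex of the two partners, except where stated. GFN2-xTB gave both the charges and the Wiberg bond orders.

How high is the step? In the calculation it has a barrier of 8.9 kcal/mol. The blind forecast of 11.0 kcal/mol for the barrier ended up 2.1 kcal/mol too high. The path began from one starting conformer.

Now we look at the saddle point around C2. The computed structure has an angle O5-C2-Br9 of 163° at the transition state. For the bonds at this carbon and at the oxygen we find O5-C2 with a bond order of 0.26 at the saddle, C2-Br9 with a bond order of 0.49 and C7-O5 with a bond order of 1.29. What about the charge on the two partners? The substrate has given up charge at the transition state, and the fluorobenzyl bromide has taken up charge at the transition state.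

Let us take the leaving bromine next. In the reactant we read C2-Br9 at 1.98 Å at the reactant end. At the transition state we read C2-Br9 at 2.41 Å at the transition state. The guess of 2.35 Å for C2-Br9 was 0.06 Å too short.

Last on the board comes the new bond between oxygen and carbon. In the product we find O5-C2 of length 1.45 Å at the product end of the path. The saddle point shows O5-C2 at 2.14 Å at the transition state. The guess of 2.05 Å for O5-C2 was 0.09 Å too short. The potential was built to copy ωB97M-V in def2-TZVPD.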